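`CO/[C:2](C)=[N:3]\[C:1](=O)[C:8](=O)[OH:5]`

Six atoms carry the whole change in this step: C2, N3, C1, C8, O5 and H5, which at the saddle point form a ring of six reacting atoms. The starting material is `CO/[C:2](C)=[N:3]\[C:1](=O)[C:8](=O)[OH:5]`. Its carboxylic acid group hangs on the amide-type carbonyl carbon C1, which is bonded to the imine nitrogen N3, and N3 is doubly bonded to C2, the carbon that bears the methoxy and methyl groups. Read around that sequence, the acid hydrogen H5 is passed to C2: O5-H5 breaks and C2-H5 forms. In the same step C8-C1 breaks, and C8 leaves with its two oxygen atoms as `O=[C:8]=[O:5]`. What remains is `CO[CH:2](C)[N:3]=[C:1]=O`, in which C2-N3 drops to a single bond and C1-N3 rises to a double bond, while C8-O5 rises to a double bond in the departing fragment.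

The saddle point and the minima on both sides of it were optimised at B3LYP-D3(BJ)/def2-SVP in the gas phase. Every other level discussed below is a single point on those geometries. Two questions are then open. How high is the barrier for a step that breaks a carbon-carbon bond and moves a hydrogen onto carbon? And how far does the answer depend on the level at which the energy is evaluated? One convention comes beforehand: unless something else is named, an energy here is an electronic energy at B3LYP-D3(BJ)/def2-SVP in the gas phase, and a barrier is counted from the minimum at the reactant end of the path.

For the barriers, on the geometries optimised at B3LYP-D3(BJ)/def2-SVP, the saddle point's and those of the minima on both sides, the barrier in electronic energy above the minimum at the reactant end of the path in the gas phase comes to 53.8 kcal/mol at B3LYP-D3(BJ)/def2-SVP, 54.7 kcal/mol at B3LYP/def2-SVP and 62.4 kcal/mol at M06-2X/def2-TZVP.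

The reaction energies can be set out in the same order of levels. The geometry's own level yields a reaction energy in electronic energy between the minima at the two ends of the path at B3LYP-D3(BJ)/def2-SVP in the gas phase that comes to -20.4 kcal/mol. With the dispersion term left out, one finds a reaction energy in electronic energy between the minima at the two ends of the path at B3LYP/def2-SVP//B3LYP-D3(BJ)/def2-SVP in the gas phase that comes to -20.2 kcal/mol. The third level returns a reaction energy in electronic energy between the minima at the two ends of the path at M06-2X/def2-TZVP//B3LYP-D3(BJ)/def2-SVP in the gas phase that comes to -21.6 kcal/mol.

There remain the shifts of the barrier against the geometry's own level. As for the dispersion correction, at B3LYP-D3(BJ)/def2-SVP, in electronic energy, the D3(BJ) dispersion term moves the barrier, counted from the minimum at the reactant end of the path, by 0.9 kcal/mol, which counts as about the same. For the last level, set against B3LYP-D3(BJ)/def2-SVP, M06-2X/def2-TZVP//B3LYP-D3(BJ)/def2-SVP raises the barrier, counted from the minimum at the reactant end of the path, by 8.6 kcal/mol, both in electronic energy in the gas phase.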